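How far does the barrier of this step depend on the calculation behind it, and what should I allow for on the next step of the same kind?

Good question, and the place to begin is the drawing, with the groups that sit on and next to the reacting atoms: `CO[CH:7]=[C:8]=O.CC(C)[C:6](C)=[C:5]=O>>CO[C@H:7]1[C:8](=O)[C@:6](C)(C(C)C)[C:5]1=O`. As drawn, from left to right, this step is a [2+2] cycloaddition of two ketenes to a cyclobutane-1,3-dione.

Take the left-hand molecule, methoxyketene. C7 carries a methoxy group and one hydrogen, and a double bond joins it to C8. C8 carries a double bond to oxygen and no substituent of any other kind. The right-hand molecule has the same ketene skeleton with different groups. C6 carries a methyl group and an isopropyl group and has no hydrogen, and a double bond joins it to C5, which carries a double bond to oxygen. Each molecule therefore brings one carbon with substituents, C7 or C6, and one carbon bearing oxygen alone, C8 or C5.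

Now pair the atoms. Two bonds form, C7-C5 and C8-C6, and each links the substituted carbon of one ketene to the oxygen-bearing carbon of the other. C7-C8 drops to a single bond, and C6-C5 drops to a single bond.

What is new in the product is a four-membered ring of carbon atoms. In it, C7 bears its hydrogen and methoxy group, C6 bears its methyl and isopropyl groups, and C5 and C8 stand between them as ketone carbons. Both C7 and C6 are drawn as stereocentres.

Both barriers are electronic energies in the gas phase, counted from the separated molecules, on geometries from B3LYP-D3(BJ)/def2-SVP. -0.1 kcal/mol: by so much this step's barrier moves from M06-2X/def2-TZVP, 18.3 kcal/mol, to ωB97M-V/def2-TZVP, 18.2 kcal/mol. Its class, 99 steps computed alike, has a median of -0.4 kcal/mol for that change, with eight of ten from -1.3 kcal/mol to +0.2 kcal/mol: this step lies inside that span. The class's median move, -0.4 kcal/mol, is small: what counts on a next step of this class computed alike is the allowance: the barrier at M06-2X/def2-TZVP with the median added came within 0.9 kcal/mol of the barrier at ωB97M-V/def2-TZVP in eight of ten or more of these steps. Tried on this step: 17.9 kcal/mol expected, 18.2 kcal/mol found at ωB97M-V/def2-TZVP: off by 0.3 kcal/mol, inside the allowance.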